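Let us begin with what the forecaster could see, and what not. It had the structures, the bonds that change, the level, the medium and the question. It had no number from the calculation. So put yourself in its seat and read the step as drawn: `[CH2:9]=[N+:2]=[N-:1].C[C:5]#[C:7]c1ccccc1F>>C[C:5]1=[C:7](c2ccccc2F)[CH2:9][N:2]=[N:1]1`.

As drawn, from left to right, this step is a 1,3-dipolar cycloaddition of a diazo compound to an alkyne.

Partner A is `[CH2:9]=[N+:2]=[N-:1]`, which bears N1, N2 and C9, and partner B is `C[C:5]#[C:7]c1ccccc1F`, which bears C5 and C7.

Now read the labels. C9 is the carbon end of partner A, N2 is its central atom and N1 is its terminal nitrogen. In partner B, C5 bears the methyl group and C7 bears the fluorophenyl ring. Two bonds form, C9-C7 and N1-C5, so a ring of five atoms closes.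

What can you reason from that alone? The forecaster reasoned that the carbon end of the dipole would carry the larger coefficient of the highest occupied orbital. It reasoned that the fluorophenyl ring should make C7 the better acceptor (probably a mistake, since a conjugated aryl ring usually makes the far carbon, here C5, the better acceptor) and that the methyl group should donate into C5. The forecaster concluded that C9-C7 should be clearly shorter than N1-C5 at the transition state.

What about the height of the barrier? The forecaster reasoned that the linear alkyne unit would have to bend and that its pi system would be tightly held. It thought that the aryl group should lose some conjugation as C7 bent away from linear. It argued that a free energy counted from separate molecules should carry an entropic penalty for bringing the two together. The forecaster concluded that the free-energy barrier should stand above the electronic barriers of additions like this one.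

And the look of the transition state? The forecaster judged that both forming bonds would still be long there, so it expected an early transition state.

Now you can open the calculation. What sort of path does it find? The path has a single stage.

Take the geometry next, one bond at a time. The optimised saddle point has a C9-C7 distance of 2.26 Å at the transition state, and the forecast of 2.20 Å for C9-C7 was 0.06 Å too short, which counts as a hit. Turn to the second new bond, and the same structure has an N1-C5 distance of 2.31 Å. The forecast of 2.45 Å for N1-C5 was 0.14 Å too long, which counts as a hit.

Where do these two bonds end up? The ring carries a C9-C7 distance of 1.50 Å at the product end of the path and an N1-C5 distance of 1.43 Å.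

How far have the bonds come, then? For that you need one definition: by bond order is meant the Wiberg bond order in the IAO basis, by charge the IAO charge, at B3LYP-D3(BJ)/def2-SVP. Look inside the partners first, where the saddle point shows a bond order of 1.34 for C9-N2 at the transition state, a bond order of 2.44 for C7-C5 and a bond order of 2.28 for N2-N1. Now look at the forming bonds. C9-C7 has made 29% of its change in bond order, and N1-C5 has made 23% of its change in bond order. On average the two forming bonds stand at 26% of their change in bond order. The blind forecast that the transition state would be early holds: the transition state is early.

Does charge pass between the partners on the way up? Partner A has given up 0.10 e of charge at the transition state, and partner B has taken up 0.10 e of charge at the transition state. Watch one atom as well, the carbon end of partner A: the path has -0.42 e on C9 at the reactant end of the path and then -0.28 e on C9 at the transition state.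

Now you are ready for energies, and you need the ground rules first: the level is PBE0-D3(BJ)/def2-TZVP//B3LYP-D3(BJ)/def2-SVP in the gas phase, the energies are given in free energy (low modes after Grimme, 1 atm) and a barrier is counted from the separated molecules, unless something else is named.

What about the frontier orbitals of the two partners? The gap from the HOMO of partner A to the LUMO of partner B at B3LYP-D3(BJ)/def2-SVP, 5.1 eV, and the gap from the HOMO of partner B to the LUMO of partner A at B3LYP-D3(BJ)/def2-SVP, 4.9 eV, are about the same.

What does it cost to bring the partners into their saddle-point shapes? The electronic distortion energy of partner B at B3LYP-D3(BJ)/def2-SVP in the gas phase, 12.1 kcal/mol, is smaller than that of partner A, 17.3 kcal/mol. The balance of the two costs against the attraction runs like this: the 17.3 kcal/mol of electronic energy to distort partner A, the 12.1 kcal/mol of electronic energy to distort partner B and the electronic interaction energy of -14.6 kcal/mol between them add up to the barrier of 14.8 kcal/mol in electronic energy above the separated molecules at B3LYP-D3(BJ)/def2-SVP in the gas phase.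

For the whole step, the calculation has a reaction energy that comes to -40.8 kcal/mol between the separate, relaxed molecules of the two sides, in free energy (low modes after Grimme, 1 atm) at PBE0-D3(BJ)/def2-TZVP//B3LYP-D3(BJ)/def2-SVP in the gas phase.

How high is the barrier, then? The calculation gives a barrier that comes to 29.7 kcal/mol above the separated molecules, in free energy (low modes after Grimme, 1 atm) at PBE0-D3(BJ)/def2-TZVP//B3LYP-D3(BJ)/def2-SVP in the gas phase. The blind forecast of 28.5 kcal/mol for the barrier in free energy (low modes after Grimme, 1 atm) above the separated molecules at PBE0-D3(BJ)/def2-TZVP//B3LYP-D3(BJ)/def2-SVP in the gas phase was 1.2 kcal/mol too low, which counts as a hit.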